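In `CC[S+:9]([CH2:7][CH3:5])[CH-:1]C(C)C>>[CH2:5]=[CH2:7].CC[S:9][CH2:1]C(C)C`, the bond H5-C1 has to be made, and the bonds H5-C5 and C7-S9 have to be broken.

As drawn, from left to right, this step is an alpha',beta elimination of a free sulfonium ylide over five centres, the ylide carbon taking the beta hydrogen, giving an alkene and a sulfide.

What stands at the reacting atoms in `CC[S+:9]([CH-:1]C(C)C)[CH2:7][CH3:5]`? S9 carries the formal positive charge and three carbon substituents: C1, C7 and the methylene carbon of a second ethyl group. C1 carries the formal negative charge, one hydrogen of its own and an isopropyl group. C7 is the methylene carbon of an ethyl group whose methyl end is C5, and H5 is one of the three hydrogens on C5.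

What is new in the products? C5-C7 rises to a double bond in ethene, `[CH2:5]=[CH2:7]`. The other product, `CC[S:9][CH2:1]C(C)C`, is a neutral sulfide: S9 bears two carbons, and C1, now a methylene carbon, bears the former H5 beside its own hydrogen and the isopropyl group.

One level throughout, B3LYP-D3(BJ)/def2-SVP, geometries and harmonic frequencies included; 298.15 K, an ideal gas at 1 atm; in this class one molecule passes through the saddle point; each barrier is taken from the reactant at its lowest located minimum.

From electronic to Gibbs free energy a barrier adds three changes: zero-point energy, thermal enthalpy, and entropy times minus the temperature.

In free energy the barrier of this step reads 9.1 kcal/mol, in electronic energy 10.1 kcal/mol: they differ by the correction, -1.0 kcal/mol.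

62 steps of the class are counted: their median correction is -1.9 kcal/mol, and four of five run from -2.4 kcal/mol to -1.3 kcal/mol; this step's correction lies over that range.

An estimate for a further step of the class: its electronic barrier with 1.9 kcal/mol taken off, give or take 0.6 kcal/mol; at least four counted steps in five bear that out.

What the median correction gives here, 8.2 kcal/mol, misses the computed 9.1 kcal/mol by 0.9 kcal/mol: outside the margin. With the geometries unchanged, a better level, ωB97M-V/def2-TZVP, gives this step an electronic barrier of 19.1 kcal/mol.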